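Look at the two carbons of the chain in `CC(=O)N(C)[CH2:2][CH2:4][N+:1](C)(C)[O-:3]>>CC(=O)N(C)[CH:2]=[CH2:4].C[N:1](C)[OH:3]`, and ask what sits on each of them. The step drawn here, read from left to right, is a Cope elimination. What do you find on C2? It bears H2, a second hydrogen and an amide nitrogen, and that nitrogen carries a methyl group and an acetyl group. And on C4? You find two hydrogens and N1, a nitrogen with a formal positive charge that also holds two methyl groups and O3, and O3 has the formal negative charge. The reactant, then, is an amine oxide with an amide on the far end of its chain. Trace the path from O3: it is bonded to N1, N1 to C4, C4 to C2, and C2 holds H2. Which bonds change? H2-C2 breaks and H2-O3 forms, and C4-N1 breaks as well, which gives you two molecules. What is new in them? C2-C4 rises to a double bond in `[CH2:4]=[CH:2]N(C)C(C)=O`, and O3 now bears the former H2 in the uncharged hydroxylamine `CN(C)O`. Electronic energies in the gas phase, barriers from the reactant at its lowest located minimum; both levels on geometries from B3LYP-D3(BJ)/def2-SVP. This step's barrier is 22.4 kcal/mol at B3LYP-D3(BJ)/def2-SVP and 25.6 kcal/mol at B3LYP-D3(BJ)/def2-TZVP: it moves by +3.2 kcal/mol. Its class, 58 steps computed alike, has a median of +2.9 kcal/mol for that change, with eight of ten from +1.7 kcal/mol to +3.7 kcal/mol: this step lies inside that span. An estimate for a next step of the class computed alike: its barrier at B3LYP-D3(BJ)/def2-SVP and the class's median on top, 1.2 kcal/mol either way, for the barrier at B3LYP-D3(BJ)/def2-TZVP; eight of ten or more of the counted steps bear that out. If nothing is added, this step's barrier at B3LYP-D3(BJ)/def2-SVP is 3.2 kcal/mol off the one at B3LYP-D3(BJ)/def2-TZVP; the sum with the median, 25.3 kcal/mol, is 0.3 kcal/mol off, within the allowance. This step is one of the 58 steps counted.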